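Start with what holds still. Every bond survives this step, and the stereocentre on the benzo ring of the isoquinoline keeps its methoxy group, its chlorophenyl ring and its methylimidazole ring in the same arrangement, as you see here: `[c:5]1([c:4]([F:6])ccc[c:2]1[F:8])-[c:3]1[c:1]2c(cn[cH:7]1)ccc([cH:9]2)[C@@](c1cncn1C)(c1ccc(cc1)Cl)OC`.

What moves, then? The step is a turn about the bond linking two aromatic rings, by way of the flat form. The axis is C5-C3: C5 belongs to the difluorophenyl ring, C3 to the nitrogen-bearing six-membered ring of the isoquinoline. Both energies and geometries were taken from the neural network potential OrbMol v2. Picture yourself holding the isoquinoline still and turning the difluorophenyl ring about that axis. The groups on the stereocentre hang several bonds away from C5-C3 and ride along as spectators, and the ring nitrogen lies one bond beyond C7. Now look at the flanks of the axis. Who stands there? Of the four atoms beside the axis, C1 belongs to a fused ring, C7 bears a hydrogen, C2 bears a fluorine and C4 bears a fluorine. Which atoms have to meet? Going through the plane brings C2 past C7 and C4 past C1. Only this passage was computed, not the one that brings C2 past C1.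

The drawing leaves you a few questions. How far does the ring have to swing? The twist about C5-C3 reads 11° in the transition state, against about 65° in the first minimum and about 65° in the second minimum. The torsion C2-C5-C3-C1 is 165° at the transition state. How tight do the two meetings get? Where C2 passes C7, F8···H7 closes to 1.96 Å at the saddle. At the transition state, where C4 meets C1, F6···H9 is down to 1.92 Å. Does the frame give way? C5-C3 stands at 1.51 Å at the saddle, against 1.48 Å in the first minimum and 1.48 Å in the second minimum. The angle C5-C3-C7 reads 117° in the transition structure, against 120° in the first minimum and 120° in the second minimum.

Now for the energies, and first the convention. The measure is gas-phase electronic energy, from the starting form, unless said otherwise. Getting to the transition state takes a barrier of 24.4 kcal/mol in electronic energy, or a free energy barrier of 25.3 kcal/mol at 298 K (low modes treated after Grimme). The path began from one initial conformer. Do the two ends differ? The end minus the start is 0.3 kcal/mol in electronic energy, too little to call one the lower. In free energy at 298 K, end minus start is 0.1 kcal/mol. Keep one last thing in mind when you use these figures. The potential approximates ωB97M-V/def2-TZVPD.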